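The bonds to be made in `[CH:3]#[N+:9][S-:1].CCO[CH:2]=[C:5](C)C>>CCO[C@H:2]1[CH:3]=[N:9][S:1][C:5]1(C)C` are C3-C2 and S1-C5. As drawn, from left to right, this step is a 1,3-dipolar cycloaddition of a nitrile sulfide to an alkene. The nitrile sulfide `[CH:3]#[N+:9][S-:1]` is a chain of three heavy atoms: C3 carries one hydrogen and a triple bond to N9, N9 bears the formal positive charge, and S1, bonded to N9, bears the formal negative charge. The alkene `CCO[CH:2]=[C:5](C)C` has its double bond between C2 and C5. C2 carries an ethoxy group, attached through oxygen, and one hydrogen, while C5 carries two methyl groups. The new bond C3-C2 joins the hydrogen-bearing carbon of the nitrile sulfide to the ethoxy-bearing carbon of the alkene. The new bond S1-C5 joins sulfur to the carbon with the two methyl groups. In the product `CCO[C@H:2]1[CH:3]=[N:9][S:1][C:5]1(C)C`, C2-C5 drops to a single bond, and C3-N9 is drawn as a double bond where the reactant has a triple bond. The formal charges on N9 and S1 are absent from the product. Its ring has five atoms: C2, C3, N9, S1 and C5. C2 is drawn there as a stereocentre, with one configuration given. The level is B3LYP-D3(BJ)/def2-SVP throughout, and the kind of energy is electronic; the structures are the gas-phase ones throughout, and a solvent model is laid on them in single-point calculations; each barrier stands above the separated molecules. This step's barrier stands at 9.9 kcal/mol in the gas phase and at 11.5 kcal/mol in a conductor-like polarizable continuum model of acetonitrile, a shift of +1.6 kcal/mol with the change of medium. In the class as counted, 570 steps, the shift of the barrier has +2.6 kcal/mol as its median and +1.7 kcal/mol to +4.4 kcal/mol as the span of eight in ten; this step is one of the counted; it lies below that span. With a further step of the class in view, add 2.6 kcal/mol to its barrier in the gas phase to estimate the one in the conductor-like model of acetonitrile, the margin being 1.8 kcal/mol, the farthest that the span runs from its median; such a margin leaves the continuum model's own error aside; with 1.8 kcal/mol of margin on 2.6 kcal/mol, eight cases of ten share the sign of the shift, while its size runs from +1.7 kcal/mol to +4.4 kcal/mol. Worked through for this step, 9.9 kcal/mol plus 2.6 kcal/mol equals 12.5 kcal/mol; the calculation in the conductor-like model of acetonitrile gives 11.5 kcal/mol, and that leaves 1.0 kcal/mol, inside the margin; without the 2.6 kcal/mol of the rule the gap is 1.6 kcal/mol; a step past the span's end nearer the median may still be inside the margin, which goes by the longer side.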